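`CC(C)O[C:10](=[O:7])[CH:1]=[C:6]=[O:9].C[C:3]#[CH:8]`

Two bonds have to be made in this step, O7-C8 and C6-C3, and no atom pair has to come apart: every bond drawn on the left still joins the same two atoms on the right. The whole step as drawn is `CC(C)O[C:10](=[O:7])[CH:1]=[C:6]=[O:9].C[C:3]#[CH:8]>>CC(C)O[c:10]1[o:7][cH:8][c:3](C)[c:6](=[O:9])[cH:1]1`.

One molecule, `CC(C)O[C:10](=[O:7])[CH:1]=[C:6]=[O:9]`, holds a chain that runs from O7 over C10 and C1 to C6. O7 is double-bonded to C10, which also carries the isopropoxy group. C10 is joined to C1, which carries a hydrogen, and C1 is double-bonded to C6, which in turn is double-bonded to O9. The other molecule, `C[C:3]#[CH:8]`, has a triple bond between C8 and C3, with a hydrogen on C8 and the methyl group on C3. In the product O7 is joined to C8 and C6 to C3, so the two ends of the chain are tied together through the former triple bond. C8 keeps its hydrogen and C3 keeps its methyl group.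

The drawing changes around the new bonds as well: C10-C1 rises to a double bond, O7-C10 and C1-C6 each drop to a single bond, and C8-C3 drops to a double bond. The product as drawn has a six-membered ring. Read round from the oxygen, it holds O7, C8, C3, C6, C1 and C10, with the isopropoxy group on C10, the methyl group on C3 and O9 as the carbonyl oxygen on C6. The step drawn here, read from left to right, is a [4+2] cycloaddition of an alpha-oxoketene with an alkyne to a 4H-pyran-4-one.

The path has a single stage. Energies are given in electronic energy at B3LYP-D3(BJ)/def2-SVP in the gas phase, unless something else is named, and a barrier is counted from the complex of the two partners. The bond orders are of Wiberg's kind, in the IAO basis. The atoms to look at are O7 and C8, and C6 and C3. At 2% of the stretch of the path in which the bonds change the electronic energy at B3LYP-D3(BJ)/def2-SVP in the gas phase is 16.4 kcal/mol above the complex of the two partners, with O7-C8 at 2.40 Å (bond order 0.05), C6-C3 at 2.56 Å (0.08).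

Where does the transition state lie on this path? The transition state lies at 34% of the stretch of the path in which the bonds change.

How high does it stand? The calculation gives a 23.2 kcal/mol barrier in electronic energy above the complex of the two partners at B3LYP-D3(BJ)/def2-SVP in the gas phase. Beside it stands a 30.4 kcal/mol barrier in electronic energy above the complex of the two partners at ωB97M-V/def2-TZVP//B3LYP-D3(BJ)/def2-SVP in the gas phase.

How far have the bond changes come at that transition state? Judged by how far the bond changes have come at the transition state, 24% on average (under 40% early, over 60% late), the transition state is early; the per cent of the stretch says where it lies on the way, which is another measure.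

Now O7-C8 and C6-C3 again. At 98% of the stretch of the path in which the bonds change the electronic energy at B3LYP-D3(BJ)/def2-SVP in the gas phase is 27.9 kcal/mol below the complex of the two partners, with O7-C8 at 1.52 Å (bond order 0.94), C6-C3 at 1.52 Å (0.99). The point at 98% of that stretch is not the path's end: its energy stands 15.4 kcal/mol above the minimum at the product end of the path. The calculation finds a reaction energy in electronic energy between the minima at the two ends of the path at B3LYP-D3(BJ)/def2-SVP in the gas phase that comes to -43.3 kcal/mol.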